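The forecaster reasoned from the start that two methyl groups on the diazo carbon should make that end of the molecule the nucleophilic one. The drawing in front of it is `C[C:9](C)=[N+:5]=[N-:7].CCC[C:2]#[C:6]C>>CCC[C:2]1=[C:6](C)[N:7]=[N:5][C:9]1(C)C`. As drawn, from left to right, this step is a 1,3-dipolar cycloaddition of a diazo compound to an alkyne. Partner A is `C[C:9](C)=[N+:5]=[N-:7]`, which bears N5, N7 and C9, and partner B is `C[C:6]#[C:2]CCC`, which bears C2 and C6. Read off the structures, C9-C2 and N7-C6 are the two new bonds, and the ring they close holds C2, C6, N7, N5 and C9. C2 carries a propyl chain, C6 a methyl group and C9 two methyl groups.

What could be said before any calculation? The forecaster reasoned that partner B would be a poor partner electronically. It would have to bend two alkyl groups out of line, and that bending should show in the barrier. The linear dipole would have to bend toward the ring as well. The forecaster argued that carbon-carbon bonding to the alkyne should lead. C9-C2 would then be the shorter of the two forming bonds at the transition state, and N7-C6 would be the longer one. Both distances should stay far from their final values. With a strongly exothermic ring closure, the transition state should come early.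

Each of these claims needs its own test. The first thing to settle is what lies at the top of the path. The calculation locates a saddle point with a single imaginary frequency of 417i cm-1. Which atoms take part in that motion? C9-C2 makes up 55% of the stretching of the two forming bonds in the imaginary mode, and N7-C6 makes up 45% of the stretching of the two forming bonds in the imaginary mode. How far apart do C9 and C2 stand there? The optimised structure has C9-C2 measuring 2.32 Å at the transition state. The forecast of 2.25 Å for C9-C2 proved 0.07 Å too short, which counts as a hit. The same question goes to the other new bond. The saddle point has N7-C6 measuring 2.30 Å. The forecast of 2.45 Å for N7-C6 proved 0.15 Å too long, which counts as a hit. What do these bonds measure once the ring has closed? The closed ring has C9-C2 measuring 1.51 Å at the product end of the path and N7-C6 measuring 1.44 Å.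

The height of the climb is the next unknown, and a sceptic wants it from more than one method. The terms come first: the setting, unless another is named: electronic energy with zero-point energy, M06-2X/def2-TZVP//B3LYP-D3(BJ)/def2-SVP, the gas phase, with a barrier measured from the complex of the two partners. Does the figure depend on the functional and the basis set? Keeping the structures of the saddle point and of the minima on both sides as B3LYP-D3(BJ)/def2-SVP gave them, the barrier in electronic energy with zero-point energy above the complex of the two partners in the gas phase is 19.0 kcal/mol at B3LYP-D3(BJ)/def2-SVP, 17.7 kcal/mol at B3LYP-D3(BJ)/6-31G(d), 21.7 kcal/mol at ωB97X-D/def2-SVP, 22.7 kcal/mol at ωB97X-D/def2-TZVP and 22.3 kcal/mol at M06-2X/def2-TZVP. The blind forecast of 21.0 kcal/mol for the barrier in electronic energy with zero-point energy above the complex of the two partners at M06-2X/def2-TZVP//B3LYP-D3(BJ)/def2-SVP in the gas phase proved 1.3 kcal/mol too low, which counts as a hit. And what lies between the two ends of the path? The calculation gives a reaction energy of -44.2 kcal/mol at M06-2X/def2-TZVP//B3LYP-D3(BJ)/def2-SVP in the gas phase, in electronic energy with zero-point energy, between the minima at the two ends of the path.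

That leaves the question of where on the path the saddle point stands. Bond orders offer a second ruler beside the distances, once their terms are fixed: the bond orders are of Wiberg's kind, in the IAO basis and the charges are IAO charges, at B3LYP-D3(BJ)/def2-SVP. How do the forming bonds compare? The bond order of C9-C2 at the transition state, 0.27, and that of N7-C6, 0.25, are about the same. And how much of the change to the product does each stand for? C9-C2 has covered 27% of the way to its product bond order at the transition state, and N7-C6 has covered 23% of the way to its product bond order. What of the bonds already present in the partners? The saddle point has a bond order of 2.50 for C2-C6, a bond order of 2.26 for N5-N7 and a bond order of 1.28 for C9-N5. Does charge pass between the partners on the way up? Partner A has given up 0.09 e of charge at the transition state, and partner B has taken up 0.09 e of charge at the transition state. One figure remains to be asked for, the mean over the forming bonds. On average the two forming bonds stand at 25% of their change in bond order at the transition state. The blind forecast that the transition state would be early holds: the transition state is early.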